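First glance at `CO[CH2:4][C@@H:7](C)[O:8][CH:1]=[O:9]>>CO/[CH:4]=[CH:7]/C.[O:8]=[CH:1][OH:9]`: a formate ester splitting into two smaller molecules. As drawn, from left to right, this step is an ester pyrolysis (syn elimination of an acid from a carboxylic or carbonic ester).

Reading the labels, O9 is the carbonyl oxygen of the formate, H4 sits on C4, and O8 links C1 to C7. C4 carries the methoxy group and C7 carries a methyl group. The H4-O9 bond forms, while H4-C4 and C7-O8 break. C4-C7 rises to a double bond, O8-C1 rises to a double bond, and C1-O9 drops to a single bond. H4, C4, C7, O8, C1 and O9 make up a ring of six atoms at the transition state.

The forecaster reasoned that the secondary carbon C7 should stabilize the positive character developing there as C7-O8 stretches. It argued that the methoxy group on C4 could donate its lone pairs into the forming double bond. The forecaster expected the product enol ether to keep that donation in conjugation. The forecaster concluded that both features should lower the barrier below that of a simple primary ester. For the geometry, the forecaster expected C7-O8 to be stretched a long way at the transition state. The new H4-O9 bond should still be fairly long at that point. The forecaster judged that the transition state would be central overall.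

In what comes next, energies are given in electronic energy at ωB97M-V/def2-TZVP//B3LYP-D3(BJ)/def2-SVP in the gas phase, unless something else is named, and a barrier is counted from the minimum at the reactant end of the path. How high is the climb? The calculation arrives at a barrier in electronic energy above the minimum at the reactant end of the path at ωB97M-V/def2-TZVP//B3LYP-D3(BJ)/def2-SVP in the gas phase that comes to 49.5 kcal/mol. The blind forecast of 39.0 kcal/mol for the barrier in electronic energy above the minimum at the reactant end of the path at ωB97M-V/def2-TZVP//B3LYP-D3(BJ)/def2-SVP in the gas phase came out 10.5 kcal/mol too low. The step as a whole carries an 8.4 kcal/mol reaction energy in electronic energy between the minima at the two ends of the path at ωB97M-V/def2-TZVP//B3LYP-D3(BJ)/def2-SVP in the gas phase.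

The hydrogen comes next. The path starts with an H4-C4 distance of 1.10 Å at the reactant end of the path, and the transition state has an H4-C4 distance of 1.28 Å at the transition state. The finished bond to oxygen shows an H4-O9 distance of 0.99 Å at the product end of the path, and the computed transition state has an H4-O9 distance of 1.36 Å at the transition state. The forecast of 1.25 Å for H4-O9 came out 0.11 Å too short.

The carbon-oxygen bond is the other distance to check. The ester begins with a C7-O8 distance of 1.45 Å at the reactant end of the path, and the transition state stands at a C7-O8 distance of 2.12 Å at the transition state. The forecast of 2.05 Å for C7-O8 came out 0.07 Å too short, which counts as a hit.

How far has each bond come at the transition state? Here the charges are IAO charges and the bond orders are of Wiberg's kind, in the IAO basis, at B3LYP-D3(BJ)/def2-SVP. The bond being made has a bond order of 0.32 for H4-O9 at the transition state. The bond order of C7-O8 at the transition state, 0.28, is smaller than that of H4-C4, 0.51. The remaining bonds of the ring stand at a bond order of 1.31 for C4-C7 at the transition state, a bond order of 1.51 for O8-C1 and a bond order of 1.43 for C1-O9.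

The travelling hydrogen carries a charge of 0.13 e on H4 at the reactant end of the path, and then a charge of 0.25 e on H4 at the transition state. The ester oxygen O8 carries a charge of -0.33 e on O8 at the reactant end of the path, and then a charge of -0.49 e on O8 at the transition state.

Put as shares of the whole change, H4-O9 stands at 40% of its change in bond order. Likewise, H4-C4 stands at 47% of its change in bond order. C7-O8 stands at 68% of its change in bond order, and at the transition state, C7-O8 is further along than H4-C4. C7-O8 is further along than H4-O9 at the transition state. The three forming and breaking bonds have made 52% of their change in bond order on average at the transition state. The blind forecast that the transition state would be central holds: the transition state is central.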